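Which bonds are made and broken in the step `O=[N+]([O-])[C@@H]1C[C@H:9]2[N:4]=[N:1][C@@H:7]1[CH:8]=[N:3]2>>O=[N+]([O-])[C@@H]1C[CH:9]=[N:3][CH:8]=[CH:7]1.[N:1]#[N:4]`, and what does the calculation give for it?

C7-N1 and N4-C9 are the two bonds that break. C7-C8 rises to a double bond, C9-N3 rises to a double bond, N3-C8 drops to a single bond, and N1-N4 rises to a triple bond.

The step drawn here, read from left to right, is a retro-Diels-Alder loss of dinitrogen from the bicyclic adduct of an azine and an alkene.

The reactant `O=[N+]([O-])[C@@H]1C[C@@H:9]2[N:3]=[CH:8][C@H:7]1[N:1]=[N:4]2` is a bicycle with three bridges of two atoms each between two bridgehead carbons. These bridgeheads are C7 and C9, and each carries one hydrogen. One bridge is the double-bonded pair N1 and N4, with N1 on C7 and N4 on C9. The second is the double-bonded pair C8 and N3, with C8 on C7 and N3 on C9. The third is a pair of saturated carbons: the one on C7 carries the nitro group and one hydrogen, and the one on C9 is a methylene. Every pair of atoms bonded on the product side is already bonded in the reactant. The ring product `O=[N+]([O-])[C@H]1C=CN=CC1` is a six-membered ring of five carbons and one nitrogen that carries the nitro group. The other product `[N:1]#[N:4]` is dinitrogen, made up of N1 and N4 alone.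

Reaction energies are differences between the separate, relaxed molecules of the two sides; the comparison is of electronic energies in the gas phase; the geometries come from B3LYP-D3(BJ)/def2-SVP and stay the same at both levels. At M06-2X/def2-TZVP this step's reaction energy is -37.1 kcal/mol; at ωB97M-V/def2-TZVP it is -35.3 kcal/mol; that is a shift of +1.8 kcal/mol. Over 538 counted steps of this class, the median shift is +2.1 kcal/mol and eight of ten fall between +1.8 kcal/mol and +2.5 kcal/mol; this step is among those counted and lies at the lower end of that span. For a further step in this class, add 2.1 kcal/mol to its reaction energy at M06-2X/def2-TZVP to estimate the one at ωB97M-V/def2-TZVP, with a margin of 0.4 kcal/mol, that span's farthest reach from its median; such a margin covers the move from one level to the other and says nothing of the error left at the second. Applied to this step, the rule turns -37.1 kcal/mol into -35.0 kcal/mol (plus 2.1 kcal/mol); at ωB97M-V/def2-TZVP the calculation gives -35.3 kcal/mol, 0.3 kcal/mol away, inside the margin.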